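`Fc1c(F)c(F)c([C:9]#[N+:1][S-:2])c(F)c1F.CO[C:8]#[C:6]C>>CO[c:8]1[c:9](-c2c(F)c(F)c(F)c(F)c2F)[n:1][s:2][c:6]1C`

`Fc1ccccc1[C:9]#[N+:1][S-:2].CO[C:8]#[C:6]C>>CO[c:8]1[c:9](-c2ccccc2F)[n:1][s:2][c:6]1C`

Taken from left to right as drawn, the one reaction is a 1,3-dipolar cycloaddition of a nitrile sulfide to an alkyne and so is the other.

The two reactions differ in one group, the aryl ring on C9: a pentafluorophenyl ring in the pentafluorophenyl member, a 2-fluorophenyl ring in the 2-fluorophenyl member. The pentafluorophenyl ring carries fluorine on each of the five carbons that are not bonded to C9; the 2-fluorophenyl ring carries fluorine on one of the two carbons next to the carbon bonded to C9, and hydrogen on the remaining four. The left-hand side of each reaction holds two molecules. One is a nitrile sulfide, a chain of C9, N1 and S2 with the aryl ring on C9, a triple bond C9-N1, a formal positive charge on N1 and a formal negative charge on S2. The other is an alkyne with a triple bond C8-C6, a methoxy group on C8 and a methyl group on C6. The right-hand side of each reaction is one molecule with a five-membered ring. That ring runs through C9, N1, S2, C6 and C8 and closes back to C9. Two bonds form: C9-C8 and S2-C6 are new on the right-hand side. No bond between labelled atoms is gone; C9-N1 and C8-C6, triple on the left-hand side, stand as ring bonds on the right-hand side, and the formal charges on N1 and S2 are absent there. The changed group is bonded directly to C9 on both sides, an atom whose bonds change; on the right-hand side C9 is a ring atom between N1 and C8.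

The four numbers rest on the structures optimised in the gas phase; a reaction energy is, for both members, the difference between the separate, relaxed molecules of the two sides, left-hand side subtracted from right-hand side; which member has the lower, that is the more negative, reaction energy is said only for differences above 1.0 kcal/mol; what is compared throughout is the electronic reaction energy at B3LYP-D3(BJ)/def2-SVP. In the gas phase the reaction energy of the pentafluorophenyl member is -84.0 kcal/mol and that of the 2-fluorophenyl member -81.9 kcal/mol, so that the pentafluorophenyl member lies 2.1 kcal/mol lower. The pentafluorophenyl member has a reaction energy of -82.3 kcal/mol in a conductor-like polarizable continuum model of acetonitrile, the 2-fluorophenyl member one of -78.9 kcal/mol: the pentafluorophenyl member is lower in reaction energy by 3.4 kcal/mol. Run the 2-fluorophenyl member's reaction forwards and the pentafluorophenyl member's backwards, on paper: the energy of that exchange is the 2-fluorophenyl member's reaction energy less the pentafluorophenyl member's. Putting the conductor-like model of acetonitrile in place of the gas phase shifts the pentafluorophenyl member's reaction energy by +1.7 kcal/mol and the 2-fluorophenyl member's by +3.0 kcal/mol; the difference was +2.1 kcal/mol and becomes +3.4 kcal/mol: a change of 1.3 kcal/mol. From 281 reactions of this class 363 pairs were formed and counted: signs aside, the median is 3.5 kcal/mol for a reaction energy's shift and 0.4 kcal/mol for a difference's change, and 1.0 kcal/mol bounds the change in eight pairs out of ten; for the 186 pairs that can be ranked in the gas phase, the ranking in the conductor-like model of acetonitrile is the same in 168, reversed in 6 and too close to call in 12; this pair is part of that count. On a further pair from this class, estimate the difference in the conductor-like model of acetonitrile by the one in the gas phase; eight times out of ten the two lie within 1.0 kcal/mol; of the 186 ranked pairs the ranking survives in 168; for a single reaction energy the median shift is 3.5 kcal/mol, two times the difference's 0.4 kcal/mol or more; the 1.0 kcal/mol reflects how the differences scatter, not how accurate the continuum model is. The rule, applied to this pair, misses by 1.3 kcal/mol, outside the 1.0 kcal/mol allowed; in the gas phase as in the conductor-like model of acetonitrile, the lower reaction energy belongs to the pentafluorophenyl member.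

How often such an estimate holds was counted on some computed cases of the class; for further cases it may hold less often.

The gas-phase reaction energies are better taken from ωB97M-V/def2-TZVP, which on the same geometries gives -93.8 kcal/mol for the pentafluorophenyl member and -90.2 kcal/mol for the 2-fluorophenyl member.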